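As drawn, the reactant `C[N:7](C)[CH2:5][C:1](C)(C)[O:9]N` carries its two heteroatom groups on neighbouring carbons. C1 is a quaternary carbon that bears two methyl groups and the oxygen O9 of an aminooxy group. C5 is a methylene carbon, and it bears the nitrogen N7 of a dimethylamino group. In the product `C[N:7](C)[C:1](C)(C)[CH2:5][O:9]N` the two groups have changed places across the carbon-carbon bond that joins C1 and C5. Four bonds are involved: C1-N7 forms, C5-O9 forms, C1-O9 breaks, and C5-N7 breaks. The four reacting atoms make up a ring of four atoms at the transition state.

From the structures alone, a forecaster reasoned as follows. The forecaster judged that the two parts of the exchange would be unequal. It reasoned that C1-O9 should loosen readily, since the methyl groups on C1 and the lone pair of N7 leaning over from C5 would support the positive charge arising at C1. The forecaster mistakenly thought that the aminooxy group, which is in fact a poor leaving group, would leave reasonably well. Release of C5 by N7 and attachment of O9 at C5 were expected to have no such help and to come afterwards. The forecaster therefore pictured C1-O9 changing before C5-O9, and it pictured the path as running in two stages, ionisation and then collapse, over one saddle point. The forecaster argued that the bridged arrangement would look like neither end of the path, so that the transition state should be central. The barrier was expected to reflect a demanding bridged geometry and a partial separation of charge with no medium to support it.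

Two conventions are needed for the path. For the description of bonding, the charges are IAO charges and the bond orders are of Wiberg's kind, in the IAO basis. For the energies, energies are given in electronic energy at B3LYP-D3(BJ)/def2-SVP in the gas phase, unless something else is named, and a barrier is counted from the minimum at the reactant end of the path.

The place to look on the way up is the bridge from N7 to C1, set against what remains of the bond from C1 to O9. In the calculation, 49% into the stretch of the path in which the bonds change, the electronic energy at B3LYP-D3(BJ)/def2-SVP in the gas phase stands at 78.1 kcal/mol above the minimum at the reactant end of the path; C1-N7 is 1.84 Å long (bond order 0.45), C5-O9 is 2.27 Å long (0.09), C1-O9 is 2.39 Å long (0.20), C5-N7 is 1.58 Å long (0.80). The saddle point comes shortly beyond this point, and the path shows an 81.2 kcal/mol barrier in electronic energy above the minimum at the reactant end of the path at B3LYP-D3(BJ)/def2-SVP in the gas phase. A single-point energy on the same geometries yields an 82.4 kcal/mol barrier in electronic energy above the minimum at the reactant end of the path at ωB97M-V/def2-TZVP//B3LYP-D3(BJ)/def2-SVP in the gas phase. On the height of the barrier, the blind forecast of 42.0 kcal/mol for the barrier in electronic energy above the minimum at the reactant end of the path at B3LYP-D3(BJ)/def2-SVP in the gas phase lies 39.2 kcal/mol under the calculated value.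

The location of the saddle point can be stated directly: the transition state comes at 57% of the stretch of the path in which the bonds change. The blind forecast that the transition state would be central holds: judged by how far the bond changes have come, the transition state is central.

Beyond the saddle point the interest moves to C5, where the nitrogen is to be released and the oxygen is to arrive. The computed path shows that 77% into the stretch of the path in which the bonds change, the electronic energy at B3LYP-D3(BJ)/def2-SVP in the gas phase stands at 65.5 kcal/mol above the minimum at the reactant end of the path; C1-N7 is 1.61 Å long (bond order 0.82), C5-O9 is 1.94 Å long (0.54), C1-O9 is 2.54 Å long (0.01), C5-N7 is 1.89 Å long (0.33).

What remains is the sequence of the bond changes. For the two bonds at C1, along the path C1-O9 changes before C1-N7. Regarding the two bonds to O9, the blind forecast that C1-O9 would change before C5-O9 along the path holds: along the path C5-O9 lags behind C1-O9. The calculation places these events on a common scale: C1-O9 is half changed at 28% of the stretch of the path in which the bonds change, and C5-O9 is half changed at 74% of that stretch. As to how the path is divided, the blind forecast that the path would run in two stages does not hold: along the path the bonds change in one stage.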